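As drawn in `COC(=O)[C:1](C#N)=[N+:3]=[N-:4].C[C:9]#[C:8]C#N>>COC(=O)[C@@:1]1(C#N)[N:3]=[N:4][C:9](C)=[C:8]1C#N`, the diazo carbon C1 bears a methyl ester group and a cyano group, while the alkyne carries a cyano group on C8 and a methyl group on C9. As drawn, from left to right, this step is a 1,3-dipolar cycloaddition of a diazo compound to an alkyne.

The diazo compound `COC(=O)[C:1](C#N)=[N+:3]=[N-:4]` presents the chain C1, N3 and N4, with a positive formal charge on N3 and a negative formal charge on the terminal N4. The alkyne `C[C:9]#[C:8]C#N` has its reacting triple bond between C8 and C9. The product `COC(=O)[C@@:1]1(C#N)[N:3]=[N:4][C:9](C)=[C:8]1C#N` is an uncharged ring of five atoms, in the sequence C1, N3, N4, C9, C8. Two bonds are new on the product side: C1-C8 joins the diazo carbon to the alkyne carbon bearing the cyano group, and N4-C9 joins the terminal nitrogen to the alkyne carbon bearing the methyl group. No bond is gone outright. C1-N3 drops to a single bond, and C8-C9, a triple bond in the alkyne, is a double bond in the ring. The cyano groups on C1 and C8 stand on adjacent ring atoms, and the methyl group on C9 stands next to N4. C1 has four different neighbours in the product, namely the ester carbon, the cyano carbon, N3 and C8, and it is drawn with one configuration.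

Electronic energies in the gas phase are used throughout; the two levels differ in how the energy is computed, not in the structures: the geometries are those of B3LYP-D3(BJ)/def2-SVP; reaction energies are differences between the separate, relaxed molecules of the two sides. For this step the calculation gives a reaction energy of -26.2 kcal/mol at B3LYP/def2-SVP and of -34.3 kcal/mol at B3LYP-D3(BJ)/def2-SVP: the reaction energy shifts by -8.1 kcal/mol. For this class (479 counted steps), the shift has a median of -7.3 kcal/mol, eight of ten from -9.5 kcal/mol to -5.5 kcal/mol; among those counted, this step lies inside that span. With a further step of this class in hand, the reaction energy at B3LYP-D3(BJ)/def2-SVP is estimated as the one at B3LYP/def2-SVP less 7.3 kcal/mol, with a margin of 2.2 kcal/mol, as far as that span reaches from the median; such a margin covers the move from one level to the other and says nothing of the error left at the second. Applied to this step, the rule turns -26.2 kcal/mol into -33.5 kcal/mol (less 7.3 kcal/mol), against -34.3 kcal/mol at B3LYP-D3(BJ)/def2-SVP, a gap of 0.8 kcal/mol, inside the margin.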